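Start with the bonds that have to be made and broken in `COC(=O)[N-:1][N+:3](C)=[CH2:6].N#CC[CH:9]=[CH2:2]>>COC(=O)[N:1]1[N:3](C)[CH2:6][C@@H:9](CC#N)[CH2:2]1`. Two bonds form: C6-C9 and N1-C2. Two more stay as links between their atoms, and each loses a bond order: C6-N3 drops to a single bond, and C9-C2 drops to a single bond.

What are you handed on the left? Take `COC(=O)[N-:1][N+:3](C)=[CH2:6]` and read it from the ester end. A methoxycarbonyl group stands on N1, and N1 carries the formal negative charge. N1 is bonded to N3, which carries the formal positive charge and a methyl group. N3 is joined by a double bond to the methylene end C6. You have an azomethine imine, a chain of three atoms with N3 in the middle and with N1 and C6 as its two ends.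

And the other partner? In `N#CC[CH:9]=[CH2:2]` you see a terminal alkene. C9 and C2 are joined by a double bond, C2 is a methylene end, and C9 carries a cyanomethyl group. No bond to the cyano group changes in this step.

Which end goes to which? The labels tell you. C6 meets C9, the carbon with the cyanomethyl group, and N1 meets the methylene end C2.

What comes out on the right? Look at `COC(=O)[N:1]1[N:3](C)[CH2:6][C@@H:9](CC#N)[CH2:2]1` and walk round it: N1, N3, C6, C9, C2, and back to N1. That is a five-membered ring with two neighbouring nitrogens. N1 and N3 carry no formal charge in it, and C9 has a defined configuration as drawn.

How high is the barrier to all this?

Energies are electronic, at B3LYP-D3(BJ)/def2-SVP; the barrier is counted from the complex of the two partners; each number in a solvent rests on single points at the gas-phase geometries and is set against the gas phase; 0.5 kcal/mol or less counts as about the same. In the calculation, the endo transition state of this step has a barrier of 8.5 kcal/mol in the gas phase. The conductor-like model raises the barrier by 1.0 kcal/mol in acetonitrile and raises it by 0.6 kcal/mol in toluene. C6-C9 and N1-C2 are the forming bonds at this saddle point. SMD raises the barrier by 0.9 kcal/mol in acetonitrile and raises it by 0.6 kcal/mol in toluene. The conductor-like model and SMD lie within 0.5 kcal/mol of each other in the barrier, for each solvent. N3 keeps its methyl group and N1 keeps its ester group through the step. Charges are IAO charges. The labelled atoms are N1, N3 and C6 of the azomethine imine and C9 and C2 of the alkene: at them C6-C9 and N1-C2 form, while C6-N3 and C9-C2 drop to single bonds. The labelled atoms bear 0.19 e less charge, whatever its sign, at the transition state than at the reactant end of the path. Take 100 steps computed alike whose labelled atoms bear over 0.10 e less charge, signs aside, at the transition state: acetonitrile in the conductor-like model lowers the barrier in 31 of them, leaves it about the same in 37 and raises it in 32; this step is among the 32 with the higher barrier; in SMD acetonitrile raises this step's barrier.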